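In `O=[C:3]1[CH2:6][C@@H:7](c2ccccc2F)[CH2:1]1>>O=[C:3]=[CH2:6].Fc1ccccc1[CH:7]=[CH2:1]`, what becomes of the bonds C6-C7, C1-C3, C6-C3 and C7-C1, and how do I read that off the structures?

The step drawn here, read from left to right, is a [2+2] cycloreversion of a cyclobutanone to a ketene and an alkene.

Let us take the bonds one at a time. Two bonds of the ring break: C6-C7 and C1-C3. The two others stay and change their order: C6-C3 rises to a double bond, and C7-C1 rises to a double bond. Nothing forms between atoms that are apart in the reactant, and you can check that by walking around the ring.

The reactant `O=[C:3]1[CH2:6][CH:7](c2ccccc2F)[CH2:1]1` is a cyclobutanone, a four-membered ring of carbon atoms. Start the walk at the carbonyl carbon: C3 carries the ketone oxygen and is bonded to C6 and C1. C6 is a methylene carbon bonded to C3 and C7. C7 bears one hydrogen and the aryl group. C1, a second methylene carbon, is bonded to C7 and C3. The aryl group is a benzene ring with a fluorine on the carbon next to the one attached to C7. Drawn without labels, the two methylene carbons are equivalent; the labels say that C6 stays on C3 and C1 stays on C7.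

Cutting those two ring bonds gives two fragments of two former ring carbons each. One is the ketene `[CH2:6]=[C:3]=O`: C3 keeps its oxygen and now has a double bond to C6, which carries two hydrogens. The other is the alkene `[CH2:1]=[CH:7]c1ccccc1F`: C7 keeps its hydrogen and the aryl group, and C1 carries two hydrogens at the end of the new double bond. The benzene ring and its fluorine are drawn the same on both sides.

B3LYP-D3(BJ)/def2-SVP for energies, geometries and harmonic frequencies alike, an ideal gas at 298.15 K and 1 atm; in this class one molecule passes through the saddle point, and barriers count from the reactant at its lowest located minimum.

Added here are the changes in zero-point energy and thermal enthalpy and the entropy term, which is minus the temperature times the change in entropy.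

40.7 kcal/mol in electronic energy, 39.0 kcal/mol in free energy: a correction of -1.7 kcal/mol.

Over 44 counted reactions of the class: a median of -1.9 kcal/mol, -2.7 kcal/mol to -1.4 kcal/mol for four in five; here it lies inside that range.

What to try on a further reaction of the class: take off 1.9 kcal/mol, allow a margin of 0.8 kcal/mol; at least four cases in five stayed inside that.

Here: 40.7 kcal/mol less 1.9 kcal/mol leaves 38.8 kcal/mol, against 39.0 kcal/mol computed: 0.2 kcal/mol apart, inside the margin.

How often such an estimate holds was counted on some computed cases of the class; for further cases it may hold less often.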